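The question: trace the step below along its computed path, from the reactant end to the product end.

Answer: at the reactant end every bond stands as on the left of this reaction: `CS[C:3](=[S:6])[O:1][CH2:4]/[CH:2]=[CH:9]/OC(C)C>>CS[C:3]([S:6][C@H:9](OC(C)C)[CH:2]=[CH2:4])=[O:1]`. The step drawn here, read from left to right, is a [3,3] rearrangement of an O-allylic thiono compound to the S-allylic thiolo compound, drawn as one step.

Read the left side starting from the sulfur. S6 is double-bonded to C3, C3 carries a methylsulfanyl group and O1, O1 is joined to the methylene carbon C4, C4 is joined to C2, and C2 is double-bonded to C9, which bears the isopropoxy group. That makes a chain of six atoms with S6 and C9 at its two ends. On the right side S6 is joined to C9, and C9 bears the isopropoxy group, C2 and a hydrogen. C2 is double-bonded to C4, now a methylene end, and O1 is a carbonyl oxygen on C3. Hence S6-C9 forms and O1-C4 breaks. In the same step, C3-O1 rises to a double bond, C4-C2 rises to a double bond, S6-C3 drops to a single bond and C2-C9 drops to a single bond.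

Throughout, energies are given in electronic energy at B3LYP-D3(BJ)/def2-SVP in the gas phase and a barrier is counted from the minimum at the reactant end of the path, unless something else is named, and bond orders are Wiberg bond orders in the IAO basis.

The pair to watch on the path is S6-C9 and O1-C4. 25% of the way along the stretch of the path in which the bonds change, the electronic energy at B3LYP-D3(BJ)/def2-SVP in the gas phase lies 16.1 kcal/mol above the minimum at the reactant end of the path; S6-C9 measures 2.91 Å (bond order 0.13), O1-C4 measures 2.00 Å (0.34).

Where does the transition state lie? The transition state comes at 29% of the stretch of the path in which the bonds change. The six reacting atoms form a ring there, in the boat form.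

How high is the transition state? The climb to it comes out as a 16.2 kcal/mol barrier in electronic energy above the minimum at the reactant end of the path at B3LYP-D3(BJ)/def2-SVP in the gas phase. Beside it stands a 21.3 kcal/mol barrier in electronic energy above the minimum at the reactant end of the path at ωB97M-V/def2-TZVP//B3LYP-D3(BJ)/def2-SVP in the gas phase.

Is the transition state early, central or late? At the transition state the two forming and breaking bonds stand, on average, at 42% of their change in bond order; under 40% counts as early and over 60% as late, so it is central; the per cent of the stretch measures something else, the place on the way.

Do S6-C9 and O1-C4 change together or one after the other? Along the path S6-C9 lags behind O1-C4. Along the path the bonds change in one stage.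

Which of the two stands further along at the transition state? At the transition state, O1-C4 is further along than S6-C9.

At what points of the path does each reach the middle of its change? O1-C4 has made half of its change by 20% of the stretch of the path in which the bonds change, and S6-C9 has made half of its change by 63% of that stretch.

Now look again at S6 and C9, and at O1 and C4. 97% of the way along the stretch of the path in which the bonds change, the electronic energy at B3LYP-D3(BJ)/def2-SVP in the gas phase lies 4.7 kcal/mol above the minimum at the reactant end of the path; S6-C9 measures 2.02 Å (bond order 0.80), O1-C4 measures 2.79 Å (0.01). The path goes on beyond the point at 97% of that stretch: the energy there is still 9.5 kcal/mol above the minimum at the product end of the path. The calculation gives a reaction energy that comes to -4.8 kcal/mol in electronic energy between the minima at the two ends of the path at B3LYP-D3(BJ)/def2-SVP in the gas phase.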